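Student: If a paper quotes one barrier for this step, how far does that number move when the level of theory is changed?

Tutor: Let us begin with the molecules themselves. One reactant is `C[CH3:4]`, where C4 is a methyl carbon bearing H4 and bonded to the other methyl group. The other is `[H]/[N:8]=[NH+:2]\[C-:7]=C`. Here C7 carries a formal negative charge, is double-bonded to a terminal methylene group, and is bonded to N2. N2 carries a formal positive charge and a hydrogen, and it is double-bonded to N8, which holds one hydrogen of its own. The product is `C=[C:7]([NH:2][NH2:8])[CH2:4]C`.

Comparing the two sides tells us what must happen. C4-H4 breaks, C4-C7 forms, and N8-H4 forms. N2-N8 drops to a single bond. At the saddle point the reacting atoms H4, C4, C7, N2 and N8 form a ring of five atoms.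

Now your question becomes concrete. How high is the climb at the level where the geometries were found? What do the other levels give on those same geometries?

We need a convention before any energy: what follows is electronic energy at B3LYP-D3(BJ)/def2-SVP in the gas phase wherever nothing else is named, with each barrier counted from the separated molecules. The calculation gives a barrier of 27.7 kcal/mol in electronic energy above the separated molecules at B3LYP-D3(BJ)/def2-SVP in the gas phase.

Next take the same functional with the same basis set, and the calculation gives a barrier of 32.7 kcal/mol in electronic energy above the separated molecules at B3LYP/def2-SVP//B3LYP-D3(BJ)/def2-SVP in the gas phase. As for the shift, going from B3LYP-D3(BJ)/def2-SVP to B3LYP/def2-SVP//B3LYP-D3(BJ)/def2-SVP, in electronic energy in the gas phase, raises the barrier, counted from the separated molecules, by 5.0 kcal/mol.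

Then comes the other functional with its own basis set, where the calculation gives a barrier of 28.7 kcal/mol in electronic energy above the separated molecules at ωB97M-V/def2-TZVP//B3LYP-D3(BJ)/def2-SVP in the gas phase. For this last change, going from B3LYP-D3(BJ)/def2-SVP to ωB97M-V/def2-TZVP//B3LYP-D3(BJ)/def2-SVP, in electronic energy in the gas phase, moves the barrier, counted from the separated molecules, by 1.0 kcal/mol, which counts as about the same.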